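`c1cccc2c(Br)cc([c:4]([O-:3])c21)[C@H](Nc1ccccc1)c1ccccc1.[CH3:2][Br:8]`

Two bonds concern you in this step, O3-C2 and C2-Br8, and here they stand in the reaction as drawn: `c1cccc2c(Br)cc([c:4]([O-:3])c21)[C@H](Nc1ccccc1)c1ccccc1.[CH3:2][Br:8]>>c1c(Br)c2ccccc2[c:4](c1[C@@H](c1ccccc1)Nc1ccccc1)[O:3][CH3:2].[Br-:8]`. O3-C2 forms. C2-Br8 breaks. What do you read on the left? The substrate carries its negative charge on O3, and the bromomethane holds Br8 on its methyl carbon C2. On the right, O3 bears that methyl group and Br8 stands alone as bromide. The drawing shows a substitution of halide by an aryloxide. Now, what do you quote as the barrier of this step? Is there one number, or several? And what separates them?

Take the convention in hand: the scale is gas-phase electronic energy, from the separate molecules, if nothing else is said. Both energies and geometries are those of OrbMol v2 (a neural network potential). For the saddle point of this step the calculation returns a 6.9 kcal/mol barrier in electronic energy above the separated molecules. Is that the whole story? Move on from bare electronic energy to the next kind on hand, free energy with low modes after Grimme. In that treatment each vibration's entropy lies between that of a harmonic oscillator and that of a free rotor, the softer the vibration the closer to the rotor, while zero-point energy and enthalpy stay harmonic. In free energy the step comes out with a 19.6 kcal/mol barrier in free energy (298 K and 1 atm, Grimme's treatment of low modes) above the separated molecules. Put beside the electronic figure, in free energy, the barrier from the separated molecules is 12.7 kcal/mol above its value in electronic energy. One starting conformer stands behind the barrier.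

Now the other question: from where do you count? For two partners you have a second choice of zero, and the same saddle point takes a new number. Back in electronic energy, this step shows a 17.5 kcal/mol barrier in electronic energy above the complex of both partners. The electronic barrier is 10.6 kcal/mol higher from the partners' complex than from the isolated molecules. And in free energy, you read an 18.6 kcal/mol barrier in free energy above the complex of both partners. The potential aims to copy ωB97M-V with def2-TZVPD.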